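Study notes, one step, starting from the drawing: `C[C:2]1(C)[CH:8]=[CH:4][C:7](c2ncco2)=[CH:1][S:6]1>>C[C:2](C)=[CH:8]/[CH:4]=[C:7](/c1ncco1)[CH:1]=[S:6]`. The left side is a six-membered ring of sulfur and five carbons. C2 is the saturated ring carbon; it holds two methyl groups, and its ring neighbours are S6 and C8. C7 holds an oxazole ring, bonded through the carbon between that ring's nitrogen and oxygen. C1 stands between C7 and S6 and carries one hydrogen, as do C8 and C4. The ring's two carbon-carbon double bonds are C8-C4 and C7-C1, joined through the single bond C4-C7.

As drawn, from left to right, this step is a six-electron ring opening of a 2H-thiopyran, in which the bond from sulfur to the saturated ring carbon breaks, to an open-chain thiocarbonyl compound with a cis middle double bond.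

Reading across the arrow, S6-C2 breaks. C2-C8 rises to a double bond, C4-C7 rises to a double bond, and S6-C1 rises to a double bond. C8-C4 drops to a single bond, and C7-C1 drops to a single bond. The right side is an open chain with the two methyl groups on a carbon-carbon double bond at one end and the thiocarbonyl group at the other. The oxazole ring stays on C7.

The saddle point and the minima on both sides were optimised at B3LYP-D3(BJ)/def2-SVP in gas phase; the other levels here are single points on those structures. Open questions for this one saddle point: how high is the barrier at the geometry's own level? What do the other levels give on the same structures? What reaction energy does each level give? How far does each barrier lie from the reference number?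

Read every energy as electronic energy at B3LYP-D3(BJ)/def2-SVP in the gas phase unless the sentence names something else, and every barrier as measured from the reactant at its lowest located minimum.

My reference for the rest of these notes is a barrier of 23.8 kcal/mol at B3LYP-D3(BJ)/def2-SVP in the gas phase, in electronic energy, above the reactant at its lowest located minimum. The next single point gives a barrier of 23.5 kcal/mol at B3LYP/def2-SVP//B3LYP-D3(BJ)/def2-SVP in the gas phase, in electronic energy, above the reactant at its lowest located minimum. Two further single points share a functional and differ in basis set. The calculation has a barrier of 27.9 kcal/mol at PBE0-D3(BJ)/def2-SVP//B3LYP-D3(BJ)/def2-SVP in the gas phase, in electronic energy, above the reactant at its lowest located minimum for the first of that pair. The second of the pair comes out at a barrier of 29.0 kcal/mol at PBE0-D3(BJ)/def2-TZVP//B3LYP-D3(BJ)/def2-SVP in the gas phase, in electronic energy, above the reactant at its lowest located minimum. The last level in my order gives a barrier of 30.4 kcal/mol at M06-2X/def2-TZVP//B3LYP-D3(BJ)/def2-SVP in the gas phase, in electronic energy, above the reactant at its lowest located minimum.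

Now the other end of the path, with the levels in the same order. The reference level has a 14.1 kcal/mol reaction energy at B3LYP-D3(BJ)/def2-SVP in the gas phase, in electronic energy, between the reactant and the product, each at its lowest located minimum. Next comes a 10.6 kcal/mol reaction energy at B3LYP/def2-SVP//B3LYP-D3(BJ)/def2-SVP in the gas phase, in electronic energy, between the reactant and the product, each at its lowest located minimum. The pair sharing a functional has an 18.7 kcal/mol reaction energy at PBE0-D3(BJ)/def2-SVP//B3LYP-D3(BJ)/def2-SVP in the gas phase, in electronic energy, between the reactant and the product, each at its lowest located minimum and a 19.6 kcal/mol reaction energy at PBE0-D3(BJ)/def2-TZVP//B3LYP-D3(BJ)/def2-SVP in the gas phase, in electronic energy, between the reactant and the product, each at its lowest located minimum. The last single point gives a 19.9 kcal/mol reaction energy at M06-2X/def2-TZVP//B3LYP-D3(BJ)/def2-SVP in the gas phase, in electronic energy, between the reactant and the product, each at its lowest located minimum.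

Back to the barrier, and how far each level lies from the reference, in the same order again. For the next single point, going from B3LYP-D3(BJ)/def2-SVP to B3LYP/def2-SVP//B3LYP-D3(BJ)/def2-SVP, in electronic energy in the gas phase, moves the barrier, counted from the reactant at its lowest located minimum, by 0.3 kcal/mol, which counts as about the same. For the first of the pair, going from B3LYP-D3(BJ)/def2-SVP to PBE0-D3(BJ)/def2-SVP//B3LYP-D3(BJ)/def2-SVP, in electronic energy in the gas phase, raises the barrier, counted from the reactant at its lowest located minimum, by 4.1 kcal/mol. For the second of the pair, going from B3LYP-D3(BJ)/def2-SVP to PBE0-D3(BJ)/def2-TZVP//B3LYP-D3(BJ)/def2-SVP, in electronic energy in the gas phase, raises the barrier, counted from the reactant at its lowest located minimum, by 5.2 kcal/mol. For the last level, going from B3LYP-D3(BJ)/def2-SVP to M06-2X/def2-TZVP//B3LYP-D3(BJ)/def2-SVP, in electronic energy in the gas phase, raises the barrier, counted from the reactant at its lowest located minimum, by 6.6 kcal/mol.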